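Two bonds have to be made in `COC(=O)[N-:3]/[N+:7](C)=[N:6]/C.C1[CH:2]=[CH:4]1>>COC(=O)[N:3]1[N:7](C)[N:6](C)[C@H:2]2C[C@@H:4]12`: N6-C2 and N3-C4. C2-C4 drops to a single bond, and N6-N7 drops to a single bond as well. N7-N3 is drawn single on both sides of the arrow. The step drawn here, read from left to right, is a 1,3-dipolar cycloaddition of an azimine to an alkene.

Take the azimine `C/[N:6]=[N+:7](\C)[N-:3]C(=O)OC` as a bench chemist reads it: a chain of three nitrogens. N3 at one end carries the formal negative charge and the methoxycarbonyl group. N7 in the middle carries the formal positive charge and a methyl group. N6 at the other end carries another methyl group, and N6 and N7 share the double bond. The alkene `[CH:4]1=[CH:2]C1` is a three-membered ring: C2 and C4 hold the double bond, each with one hydrogen, and a methylene group bridges them. Each end of the nitrogen chain has its carbon: N6 goes to C2, and N3 goes to C4. The product `COC(=O)N1[C@@H]2C[C@@H]2N(C)N1C` holds a five-membered ring of three nitrogens and two carbons, and it keeps the three-membered ring, which shares one bond with the new ring. Both formal charges are gone from the drawing. The transition state taken here is the exo one, its reacting atoms forming a ring of five.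

A word on the numbers: what follows is electronic energy at B3LYP-D3(BJ)/def2-SVP in the gas phase wherever nothing else is named, with each barrier counted from the complex of the two partners. Likewise, bond orders are Wiberg bond orders in the IAO basis and charges are IAO charges.

Take the two pairs of atoms that end up bonded, N6 with C2 and N3 with C4: at 3% of the stretch of the path in which the bonds change the electronic energy at B3LYP-D3(BJ)/def2-SVP in the gas phase is 2.4 kcal/mol above the complex of the two partners, with N6-C2 at 2.57 Å (bond order 0.07), N3-C4 at 2.66 Å (0.07).

Where does the transition state lie? The transition state comes at 34% of the stretch of the path in which the bonds change. Judged by how far the bond changes have come, the transition state is early.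

How high is it? The climb comes out as a barrier of 5.6 kcal/mol in electronic energy above the complex of the two partners at B3LYP-D3(BJ)/def2-SVP in the gas phase. Beside it stands a barrier of 8.6 kcal/mol in electronic energy above the complex of the two partners at ωB97M-V/def2-TZVP//B3LYP-D3(BJ)/def2-SVP in the gas phase. Across the whole step, the path runs in one stage.

Now N6-C2 and N3-C4 once more: at 50% of the stretch of the path in which the bonds change the electronic energy at B3LYP-D3(BJ)/def2-SVP in the gas phase is 3.2 kcal/mol above the complex of the two partners, with N6-C2 at 2.04 Å (bond order 0.48), N3-C4 at 2.16 Å (0.40).

At 50% of that stretch the path is not yet at its end: the energy there lies 57.8 kcal/mol above the minimum at the product end of the path. For the whole step the calculation gives a reaction energy of -54.6 kcal/mol in electronic energy between the minima at the two ends of the path at B3LYP-D3(BJ)/def2-SVP in the gas phase.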